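Starting from `C[C@H]1C=C(c2ccc(F)cc2)CS1(=O)=O`, which loses sulfur dioxide, what separates the route to the Z-alkene from the route to the E-alkene, and how high is the barrier on each?

The reactant is a five-membered ring of four carbons and one sulfur, and the sulfur carries two oxygens. With labels it reads `C[C@H:9]1[CH:7]=[C:3](c2ccc(F)cc2)[CH2:6][S:8]1(=O)=O`. S8 is bonded to the ring carbons C9 and C6. C9 carries a methyl group and one hydrogen, and it is a stereocentre. C6 is a methylene carbon with two hydrogens and no other substituent. C7 carries one hydrogen and stands in a double bond to C3. C3 bears the fluorophenyl group and is also bonded to C6. One end of the reacting chain therefore has a methyl group on it, the other end has none, and the aryl group sits on the carbon next to C6.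

The bond changes can be read off the drawings. C9-S8 breaks and C6-S8 breaks, and sulfur dioxide leaves. C9-C7 rises to a double bond, C3-C6 rises to a double bond, and C7-C3 drops to a single bond. Both paths make these changes. They part in the new double bond between C9 and C7. In the Z-alkene product, `[CH2:6]=[C:3](/[CH:7]=[CH:9]\C)c1ccc(F)cc1`, the methyl group and C3 stand cis across that bond. In the E-alkene product, `C=C(/C=C/C)c1ccc(F)cc1`, they stand trans.

The forecaster reasoned that the sulfur would leave from one face of the forming diene. The forecaster reasoned that C9 and C6 would then have to turn in a disrotatory sense. It reasoned that the turn at C6 would cost nothing either way. It reasoned that on the E-alkene path the methyl group on C9 would swing outward and away from the forming diene. It reasoned that on the Z-alkene path that methyl group would swing inward toward C3. The forecaster expected that the aryl group on C3 would make this inside position worse. The forecaster judged that the two paths would be electronically identical. It inferred that the difference would come almost purely from where the methyl group would go. The forecaster expected that the E-alkene path would have the lower barrier, and it guessed a figure for the gap.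

Barriers are counted from the reactant at its lowest located minimum; unless something else is named they are given in electronic energy, in the gas phase, at ωB97M-V/def2-TZVP//B3LYP-D3(BJ)/def2-SVP. The blind forecast that the E-alkene path would have the lower barrier holds: the barrier in electronic energy above the reactant at its lowest located minimum at ωB97M-V/def2-TZVP//B3LYP-D3(BJ)/def2-SVP in the gas phase on the Z-alkene path, 38.3 kcal/mol, is higher than that on the E-alkene path, 32.4 kcal/mol. On the size of the gap, the blind forecast of 4.0 kcal/mol for the gap by which the E-alkene path would lie below the other, both barriers taken in electronic energy above the reactant at its lowest located minimum at ωB97M-V/def2-TZVP//B3LYP-D3(BJ)/def2-SVP in the gas phase, came out 1.9 kcal/mol too small, which counts as a hit. The E-alkene path is favoured over the Z-alkene path, of the paths computed, and the barrier in electronic energy above the reactant at its lowest located minimum at ωB97M-V/def2-TZVP//B3LYP-D3(BJ)/def2-SVP in the gas phase of the E-alkene path lies 5.9 kcal/mol below that of the Z-alkene path.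

Now the transition states, each path in turn. The transition state is central in both paths. By bond order is meant the Wiberg bond order in the IAO basis, at B3LYP-D3(BJ)/def2-SVP. On the Z-alkene path the saddle point shows C9-S8 at 2.52 Å and C6-S8 at 2.16 Å at the Z-alkene transition state. As for the progress of these two bonds, at the Z-alkene transition state, C6-S8 is less advanced than C9-S8. The E-alkene saddle point shows C9-S8 at 2.46 Å and C6-S8 at 2.12 Å at the E-alkene transition state. Here too the two bonds can be set against each other: at the E-alkene transition state, C6-S8 is less advanced than C9-S8. The two paths are about the same in the share of its change in bond order that C9-S8 has made and the share of its change in bond order that C6-S8 has made, all at the transition state.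

What differs is the length of each bond from one path to the other. C9-S8 at the E-alkene transition state, 2.46 Å, is shorter than that bond at the Z-alkene transition state, 2.52 Å, and C6-S8 at the E-alkene transition state, 2.12 Å, is shorter than that bond at the Z-alkene transition state, 2.16 Å.

Now the two sides of the reaction, taken as separate molecules. The reaction energy in electronic energy between the separate, relaxed molecules of the two sides at ωB97M-V/def2-TZVP//B3LYP-D3(BJ)/def2-SVP in the gas phase on the E-alkene path, 18.2 kcal/mol, is lower than that on the Z-alkene path, 20.7 kcal/mol.

Beside these stand the barriers from the geometry method itself: the barrier in electronic energy above the reactant at its lowest located minimum at B3LYP-D3(BJ)/def2-SVP in the gas phase on the E-alkene path, 19.5 kcal/mol, is lower than that on the Z-alkene path, 23.8 kcal/mol.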